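`CC[C:2](C)=[C:3]=O.O=[C:6]=[CH:1]Br`

An ethyl group and a methyl group sit on C2 of one molecule, and a bromine atom and a hydrogen sit on C1 of the other: `CC[C:2](C)=[C:3]=O.O=[C:6]=[CH:1]Br>>CC[C@@:2]1(C)[C:3](=O)[C@@H:1](Br)[C:6]1=O`. The step drawn here, read from left to right, is a [2+2] cycloaddition of two ketenes to a cyclobutane-1,3-dione.

What is each molecule? On the left, `CC[C:2](C)=[C:3]=O` is a ketene in which C2 is double-bonded to C3 and C3 is double-bonded to an oxygen. Beside it, `O=[C:6]=[CH:1]Br` is a ketene too, with C1 double-bonded to C6 and C6 double-bonded to an oxygen. On the right stands a single molecule, `CC[C@]1(C)C(=O)[C@H](Br)C1=O`, which contains a ring of four carbons.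

Which bonds are new on the product side? C2-C6 forms, joining the carbon with the ethyl and methyl groups to the carbonyl carbon of the other ketene. C3-C1 forms as well, joining the carbonyl carbon of the alkyl ketene to the carbon that bears the bromine.

Which bonds are gone? No connection between two atoms breaks. C2-C3 drops to a single bond, and C1-C6 drops to a single bond.

What flanks the substituted carbons in the product? C2 stands between the carbonyl carbons C3 and C6, and C1 stands between the same two. The drawing marks a configuration at C2 and at C1.

Reaction energies are differences between the separate, relaxed molecules of the two sides; the geometries come from B3LYP-D3(BJ)/def2-SVP and stay the same at both levels; all energies are electronic energies in the gas phase. The reaction energy of this step is -26.7 kcal/mol at B3LYP/def2-SVP, -34.5 kcal/mol at B3LYP-D3(BJ)/def2-SVP; the shift is -7.8 kcal/mol. Over 52 counted steps of this class, the shift has its median at -7.3 kcal/mol; -7.9 kcal/mol to -5.2 kcal/mol holds eight of ten; this step, one of those counted, lies inside that span. On a further step of the class, take 7.3 kcal/mol off its reaction energy at B3LYP/def2-SVP to estimate the one at B3LYP-D3(BJ)/def2-SVP, with a margin of 2.1 kcal/mol (how far that span reaches from its median); such a margin covers the move from one level to the other and says nothing of the error left at the second. Worked on this step, -26.7 kcal/mol less 7.3 kcal/mol makes -34.0 kcal/mol; at B3LYP-D3(BJ)/def2-SVP the calculation gives -34.5 kcal/mol, a gap of 0.5 kcal/mol, inside the margin.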